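`Br[C:7]#[N+:6][O-:2].C/[CH:5]=[CH:4]\CO>>C[C@H:5]1[O:2][N:6]=[C:7](Br)[C@H:4]1CO`

`Br[C:7]#[N+:6][O-:2].CC/[CH:4]=[CH:5]\C>>CC[C@H:4]1[C:7](Br)=[N:6][O:2][C@H:5]1C`

One class holds both reactions shown: taken from left to right as drawn, either one is a 1,3-dipolar cycloaddition of a nitrile oxide to an alkene.

C4 carries a hydroxymethyl group in the hydroxymethyl member and an ethyl group in the ethyl member, and that is the one change between the two structures. On the left-hand side of each stand two molecules. One is the nitrile oxide, with bromine on C7, a triple bond from C7 to N6, and O2 on N6, with a positive formal charge on N6 and a negative one on O2. The other is the alkene, with a double bond between C4 and C5 and a methyl group on C5. On the right-hand side stands one molecule, a five-membered ring running C4, C5, O2, N6, C7. C7-C4 is a new bond and O2-C5 is a new bond. C4-C5 drops to a single bond, C7-N6 drops to a double bond, and the formal charges on N6 and O2 are gone. The changed group stands on C4 on both sides: on an alkene carbon on the left, on a ring carbon on the right, each time directly on an atom whose bonds change.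

Reaction energies are ranked with their signs, the more negative being the lower, and not ranked at 1.0 kcal/mol or less apart; the reaction energies compared come from the single level B3LYP-D3(BJ)/def2-SVP, for the gas phase; reactants and products keep the structures optimised at B3LYP-D3(BJ)/def2-SVP, where their harmonic frequencies are computed as well; a reaction energy is, for both members, the difference between the separate, relaxed molecules of the two sides, left-hand side subtracted from right-hand side; free energy is meant at 298.15 K, with each molecule as an ideal gas at 1 atm; two molecules end as one in both reactions: translation and rotation are given up for vibration, a loss of entropy that the free energy counts and the electronic energy does not.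

The hydroxymethyl member's reaction energy in electronic energy amounts to -54.8 kcal/mol, the ethyl member's to -52.6 kcal/mol; the difference comes to 2.2 kcal/mol, and the lower value belongs to the hydroxymethyl member.

Taken in free energy, the reaction energy is -37.4 kcal/mol in the hydroxymethyl member's case and -34.6 kcal/mol in the ethyl member's: the hydroxymethyl member is lower in reaction energy by 2.8 kcal/mol.

Run the ethyl member's reaction forwards and the hydroxymethyl member's backwards, on paper: the energy of that exchange is the ethyl member's reaction energy less the hydroxymethyl member's.

The hydroxymethyl member's reaction energy shifts by +17.4 kcal/mol between electronic energy and free energy; the ethyl member's shifts by +18.0 kcal/mol: the difference goes from +2.2 kcal/mol to +2.8 kcal/mol, a change of 0.6 kcal/mol.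

For 865 pairs from 961 reactions of the class, by size, reaction energies shift by 17.2 kcal/mol in the median and differences change by 0.5 kcal/mol; eight in ten differences change by no more than 1.0 kcal/mol; 624 pairs can be ranked in electronic energy, and in free energy the ranking is unchanged in 553, reversed in none and lost, as too close, in 71; that count includes this pair.

If a further pair from the class is to be judged, no correction is applied: the difference in electronic energy is taken over in free energy, and eight times out of ten that misses by 1.0 kcal/mol or less; of the 624 ranked pairs the ranking survives in 553; one reaction energy alone shifts by 17.2 kcal/mol in the median, at least double the 0.5 kcal/mol of a difference; whether the harmonic treatment is right in itself, these counts do not say.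

Carried over unchanged, this pair's difference would be off by 0.6 kcal/mol, within the 1.0 kcal/mol allowed; the hydroxymethyl member stays the lower member, in electronic energy and in free energy.

How often such an estimate holds was counted on some computed cases of the class; for further cases it may hold less often.

For steps of this kind the more reliable ωB97M-V/def2-TZVP puts the electronic reaction energy about 7 kcal/mol lower than B3LYP-D3(BJ)/def2-SVP does.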